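`C[C:5]1([OH:1])OC[C:6](=O)[NH:3]1`

Student: How high is the barrier for opening this ring, and what does each level of theory say about it?

Tutor: Begin with the ring of four reacting atoms at the saddle point: O1, C5, N3 and C6. In the reactant `C[C:5]1([OH:1])OC[C:6](=O)[NH:3]1`, C5 carries a methyl group and the hydroxyl oxygen O1, and it is bonded to N3; N3 in turn is bonded to the carbonyl carbon C6. The product is `[H]/[N:3]=[C:5](\C)OC[C:6](=O)[OH:1]`. Reading one structure against the other, C6-O1 forms, while N3-C6 breaks and C5-O1 breaks. C5-N3 rises to a double bond. The hydroxyl group thus leaves C5 and arrives at C6, where it completes a carboxylic acid group, and N3 keeps its hydrogen. The other link between C5 and C6, through the ring oxygen and the methylene group, is untouched, so the product is an open chain.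

The saddle point and the minima on both sides were optimised at B3LYP-D3(BJ)/def2-SVP; every other level is a single point on those geometries. Two questions are open. How high is the barrier at the geometry's own level? What do the other levels give for the same saddle point?

A word on the convention before any energy: barriers are counted from the minimum at the reactant end of the path; unless something else is named they are given in electronic energy, in the gas phase, at B3LYP-D3(BJ)/def2-SVP.

As for the barriers themselves, on the geometries optimised at B3LYP-D3(BJ)/def2-SVP, the saddle point's and those of the minima on both sides, the barrier in electronic energy above the minimum at the reactant end of the path in the gas phase comes to 57.1 kcal/mol at B3LYP-D3(BJ)/def2-SVP, 57.4 kcal/mol at B3LYP/def2-SVP and 60.2 kcal/mol at M06-2X/def2-TZVP.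

The reaction energies come next. At the geometry's own level the calculation finds a 5.8 kcal/mol reaction energy in electronic energy between the minima at the two ends of the path at B3LYP-D3(BJ)/def2-SVP in the gas phase. Leaving the dispersion term aside gives a 5.2 kcal/mol reaction energy in electronic energy between the minima at the two ends of the path at B3LYP/def2-SVP//B3LYP-D3(BJ)/def2-SVP in the gas phase. The third level yields a 5.3 kcal/mol reaction energy in electronic energy between the minima at the two ends of the path at M06-2X/def2-TZVP//B3LYP-D3(BJ)/def2-SVP in the gas phase.

Now the shifts of the barrier against the geometry's own level, in the same order. For the dispersion term, at B3LYP-D3(BJ)/def2-SVP, in electronic energy, the D3(BJ) dispersion term moves the barrier, counted from the minimum at the reactant end of the path, by 0.3 kcal/mol, which counts as about the same. For the remaining level, going from B3LYP-D3(BJ)/def2-SVP to M06-2X/def2-TZVP//B3LYP-D3(BJ)/def2-SVP, in electronic energy in the gas phase, raises the barrier, counted from the minimum at the reactant end of the path, by 3.1 kcal/mol.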